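On seeing `c1(ccc(cc1)OCc1cc(ccc1)-n1c(ccc1C)C)S(=O)(C[C@]([O-:7])([NH+:3]1CCCC1)OCC(F)(F)F)=O.[c:8]1(=[O:10])cccc[nH:1]1>>S(=O)(=O)(C[C@@]([OH:7])(OCC(F)(F)F)[N:3]1CCCC1)c1ccc(cc1)OCc1cc(-n2c(C)ccc2C)ccc1.c1c[n:1][c:8]([OH:10])cc1`, the forecaster thought of the charges: an oxyanion at O7 that should be very basic and a pyrrolidinium proton on N3 that should be quite acidic. As drawn, O7 bears the negative charge and N3 the positive one. In the substrate N3 carries H3, and in the pyridone N1 carries H1 next to the carbonyl oxygen O10. Two bonds to hydrogen break, N3-H3 and N1-H1, and two form, O7-H1 and H3-O10. The drawing shows a proton relay through 2-pyridone that turns a zwitterionic tetrahedral adduct into the neutral form.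

The forecaster judged that neutralising the charges should be strongly downhill despite the less favourable tautomer on the product side. The forecaster pictured the two reactants as tightly held together, with H1 close to O7 and H3 reaching towards O10. The forecaster concluded that little reorganisation would be needed. It reasoned that zero-point and thermal corrections on the moving protons should bring the barrier down further.

For the bonds at the highest point, the forecaster reasoned that H1 should move first under the pull of O7. A charge building on O10 would then draw H3 off N3. The forecaster argued that a downhill step should keep H3 somewhat closer to N3. It expected N3-H3 to be clearly stretched and H3-O10 to be a contact in the making.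

The source of the geometries and energies is OrbMol v2, which is a neural network potential. The measure is gas-phase free energy (298 K and 1 atm, Grimme's treatment of low modes), from the starting minimum, unless noted; at the start of the path the molecules form a single complex. The climb for this step comes out as a 1.6 kcal/mol barrier. The blind guess of 4.0 kcal/mol for the barrier lies 2.4 kcal/mol over the calculated value. A single starting conformer lies behind the barrier.

Now the bonds around H1. In the reactants the calculation yields N1-H1 at 1.05 Å in the path's first minimum, and the saddle point has N1-H1 of length 1.35 Å at the saddle point. For the partner bond, the optimised transition state has O7-H1 measuring 1.16 Å at the saddle point, and the products have O7-H1 at 0.99 Å at the product end. The Wiberg bond orders are those of GFN2-xTB. The saddle point carries an N1-H1 bond order of 0.37 in the transition structure and an O7-H1 bond order of 0.50. Inside the pyridone ring, the same structure shows an O10-C8 bond order of 1.38.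

That leaves H3. Its two bonds at the saddle point carry an N3-H3 bond order of 0.69 and an H3-O10 bond order of 0.20. In the reactants H3 sits on N3 with an N3-H3 separation of 1.04 Å at the reactant end, and the saddle point has an N3-H3 separation of 1.10 Å in the transition state. The guess of 1.20 Å for N3-H3 is 0.10 Å longer than the calculated value. Over at O10, the products have H3-O10 measuring 1.01 Å in the path's last minimum. The saddle point has H3-O10 of length 1.47 Å at the saddle point. The guess of 1.35 Å for H3-O10 is 0.12 Å shorter than the calculated value. The potential imitates ωB97M-V/def2-TZVPD. To agree with DFT on steps of this kind, the energy of the saddle point was lowered by three tenths of a kcal/mol.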